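`C[C:5](=[O:9])/[CH:4]=[C:1](/Br)[CH3:6]`

C5 carries a methyl group and the carbonyl oxygen O9. C4 bears one hydrogen and links C5 to C1, and C1 carries a bromine atom and the methyl carbon C6, which holds H6. The reaction as drawn is `C[C:5](=[O:9])/[CH:4]=[C:1](/Br)[CH3:6]>>C/[C:5]([OH:9])=[CH:4]/[C:1](Br)=[CH2:6]`. H6-O9 forms and H6-C6 breaks. C6-C1 rises to a double bond, C4-C5 rises to a double bond, C1-C4 drops to a single bond and C5-O9 drops to a single bond. As drawn, from left to right, this step is a [1,5] sigmatropic shift of hydrogen from a methyl group, cis to the carbonyl group, to the oxygen of an enone or enal, giving a dienol.

The forecaster reasoned that the methyl group was not activated in any special way (a mistake, since C6 is allylic and is the γ carbon of an enone) and that breaking its carbon-hydrogen bond while shifting two double bonds would be costly. The forecaster judged that the barrier would stand above those of simple proton transfers between heteroatoms. The forecaster thought the dienol would be less stable than the enone, since a strong carbonyl bond would be traded for a carbon-carbon double bond and a hydroxyl. The forecaster reasoned that such an endothermic step would have a late transition state, with the carbon-hydrogen bond largely broken and the oxygen-hydrogen bond well on its way to forming. The forecaster argued that the hydrogen would have to leave C6 before it could reach O9, so the breaking bond should change first. The forecaster pictured a single concerted event with no intermediate, so the path should run in one stage through its single transition state.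

For the energies that come next, unless the sentence names something else, read every energy as electronic energy at B3LYP-D3(BJ)/def2-SVP in the gas phase and every barrier as measured from the minimum at the reactant end of the path. The bond orders are of Wiberg's kind, in the IAO basis. The atom to follow on the climb is H6, which leaves C6 for O9. 23% into the stretch of the path in which the bonds change, the electronic energy at B3LYP-D3(BJ)/def2-SVP in the gas phase stands at 18.5 kcal/mol above the minimum at the reactant end of the path; H6-O9 is 1.54 Å long (bond order 0.15), H6-C6 is 1.15 Å long (0.74).

Where does the transition state lie? The transition state lies at 42% of the stretch of the path in which the bonds change. The height of that saddle point comes out as a 29.8 kcal/mol barrier at ωB97M-V/def2-TZVP//B3LYP-D3(BJ)/def2-SVP in the gas phase, in electronic energy, above the minimum at the reactant end of the path, beside a 27.0 kcal/mol barrier at B3LYP-D3(BJ)/def2-SVP in the gas phase, in electronic energy, above the minimum at the reactant end of the path. The blind forecast of 36.0 kcal/mol for the barrier in electronic energy above the minimum at the reactant end of the path at B3LYP-D3(BJ)/def2-SVP in the gas phase was 9.0 kcal/mol too high.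

Do H6-C6 and H6-O9 change together or one after the other? H6-C6 has made half of its change by 40% of the stretch of the path in which the bonds change, and H6-O9 has made half of its change by 42% of that stretch. The blind forecast that H6-C6 would change before H6-O9 along the path stays open: the calculation does not settle it.

How far along do the two bonds stand at the saddle point? At the transition state, H6-C6 and H6-O9 are about equally far along. The blind forecast that the transition state would be late does not hold: at the transition state the two forming and breaking bonds stand, on average, at 54% of their change in bond order; under 40% counts as early and over 60% as late, so it is central; the per cent of the stretch measures something else, the place on the way. Across the whole profile, the blind forecast that the path would run in one stage holds: the path has a single stage.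

Then H6-O9 and H6-C6 are read once more, on the far side of the saddle point. 96% into the stretch of the path in which the bonds change, the electronic energy at B3LYP-D3(BJ)/def2-SVP in the gas phase stands at 15.1 kcal/mol above the minimum at the reactant end of the path; H6-O9 is 0.98 Å long (bond order 0.77), H6-C6 is 1.89 Å long (0.07). From the point at 96% of that stretch the energy has 3.6 kcal/mol yet to fall to the minimum at the product end of the path. The step has an 11.5 kcal/mol reaction energy at B3LYP-D3(BJ)/def2-SVP in the gas phase, in electronic energy, between the minima at the two ends of the path.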